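How far apart do two calculations on the same geometries place the barrier of this step, and what can I carry over to a next step of its kind?

Start with the drawing, `C[C:2](=O)[CH2:1][CH2:5][O:6]O>>[CH2:5]=[CH2:1].C[C:2](=O)[O:6]O`: a methyl group and a carbonyl oxygen sit on C2, and a hydroperoxide group sits on C5 through O6. What changes in this step is this: a carbon-oxygen bond forms, a carbon-carbon bond breaks, a carbon-oxygen bond breaks and a carbon-carbon single bond becomes a double bond; the class of this step holds steps that start from one molecule, taken from two public data sets and computed anew, that share one pattern of such changes with it. Of a structure only the changing bonds, and which of them have an atom in common, decide on membership; 10 non-hydrogen atoms is the largest member's size.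

The reactant is one open-chain molecule, a methyl ketone with a hydroperoxide group at the other end of its chain. C2 is the carbonyl carbon. C1 and C5 are two methylene groups joined to each other, and they link C2 to O6. Beyond O6 stands the second oxygen of the group, with its hydrogen. C2 and O6 are three bonds apart along the chain, and C2-O6 forms between them. C1-C2 breaks, C5-O6 breaks, and C5-C1 rises to a double bond. At the saddle point the reacting atoms C1, C2, O6 and C5 form a ring of four atoms. One molecule gives two: ethene, in which C5 and C1 are the two methylene ends of the new double bond, and peroxyacetic acid, in which C2 now bears O6 in place of C1 and O6 bears C2 in place of C5.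

Barriers from the minimum at the reactant end of the path, in electronic energy, in the gas phase, on geometries optimised at B3LYP-D3(BJ)/def2-SVP. The barrier of this step: 64.7 kcal/mol at M06-2X/def2-TZVP; 62.5 kcal/mol at ωB97M-V/def2-TZVP; the move, -2.2 kcal/mol. The class's own record, 343 steps computed alike: a median move of -2.2 kcal/mol, eight of ten from -3.1 kcal/mol to -0.5 kcal/mol: this step lies inside that span. What carries over to a next step computed alike is the barrier at M06-2X/def2-TZVP plus the class's median, with an allowance of 1.7 kcal/mol, as an estimate of the barrier at ωB97M-V/def2-TZVP: it held in eight of ten or more of these steps. Left as it stands, this step's 64.7 kcal/mol at M06-2X/def2-TZVP lies 2.2 kcal/mol from its barrier at ωB97M-V/def2-TZVP; once the median is added the distance is 0.0 kcal/mol (the sum: 62.5 kcal/mol): within the allowance. This step is one of the 343 steps counted.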